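`FC(F)(F)[C:9]1=[C:1](c2ccc(Cl)cc2)[C@H:6]2CC[C@@H:7]1[C:4]2=[O:5]>>[O+:5]#[C-:4].FC(F)(F)[C:9]1=[CH:7]CC[CH:6]=[C:1]1c1ccc(Cl)cc1`

`FC(F)(F)[C:9]1=[C:1](Br)[C@@H:6]2CC[C@H:7]1[C:4]2=[O:5]>>[O+:5]#[C-:4].FC(F)(F)[C:9]1=[CH:7]CC[CH:6]=[C:1]1Br`

The two reactions shown share their class: either one, taken from left to right as drawn, is a cheletropic loss of carbon monoxide from a cyclic ketone to a diene.

The single change between the two structures is the group on C1: the 4-chlorophenyl member carries a 4-chlorophenyl ring there, and the bromo member carries a bromine atom. In each reaction the left-hand side is one molecule, a bridged ketone. Its carbonyl carbon C4, double-bonded to O5, is joined to both C6 and C7 of a six-membered carbon ring. That ring contains the double bond C1-C9, and C9 bears a trifluoromethyl group. The right-hand side is two molecules: carbon monoxide, built from C4 and O5, and a six-membered ring diene. In both members, C6-C4 and C7-C4 break, which separates C4 from the ring. C6-C1 rises to a double bond, and C9-C7 rises to a double bond. C1-C9 drops to a single bond, and C4-O5 rises to a triple bond. The changed group is bonded to C1 on both sides, so it sits on an atom whose bonds change. On the left-hand side, C1 stands next to C6, one of the two carbons whose bond to C4 breaks. On the right-hand side, C1 is an inner carbon of the diene, with C6 as its partner in a double bond and C9 as its partner in the central single bond.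

A reaction energy is, for both members, the difference between the separate, relaxed molecules of the two sides, left-hand side subtracted from right-hand side; only the level changes; the reaction energies stay electronic and in the gas phase; reactants and products keep the structures optimised at B3LYP-D3(BJ)/def2-SVP, at whichever level their energy is computed; lower means further towards the negative; at 1.0 kcal/mol or less apart, two reaction energies are too close to call.

For the reaction energy at M06-2X/def2-TZVP the calculation returns 6.0 kcal/mol for the 4-chlorophenyl member and 4.6 kcal/mol for the bromo member; the difference comes to 1.4 kcal/mol, and the lower value belongs to the bromo member.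

At ωB97M-V/def2-TZVP, 8.2 kcal/mol is computed as the reaction energy of the 4-chlorophenyl member, 7.2 kcal/mol as that of the bromo member: too close to call, the difference being 1.0 kcal/mol.

The bromo member's reaction energy less the 4-chlorophenyl member's equals the energy of an exchange on paper, in which the bromo member's reaction runs forwards and the 4-chlorophenyl member's backwards.

Putting ωB97M-V/def2-TZVP in place of M06-2X/def2-TZVP shifts the 4-chlorophenyl member's reaction energy by +2.2 kcal/mol and the bromo member's by +2.6 kcal/mol; the difference was -1.4 kcal/mol and becomes -1.0 kcal/mol: a change of 0.4 kcal/mol.

For this class the count runs over 320 pairs, which draw on 264 reactions: a pair's difference changes by a median of 0.3 kcal/mol, against 1.8 kcal/mol for a reaction energy alone, both as sizes; in eight pairs out of ten the change is 0.5 kcal/mol or less; of 173 pairs with a lower member at M06-2X/def2-TZVP, that member is still the lower at ωB97M-V/def2-TZVP in 154, the other one in none, and the call is too close in 19; the pairs counted for the class include this pair.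

If a further pair from the class is to be judged, the difference at M06-2X/def2-TZVP is kept as the estimate at ωB97M-V/def2-TZVP, with 0.5 kcal/mol either way covering eight cases out of ten; in 154 of the 173 ranked pairs the lower member stays the same; for a single reaction energy the median shift is 1.8 kcal/mol: at least twice a difference's 0.3 kcal/mol; the 0.5 kcal/mol reflects how the differences scatter, not how accurate either level is.

For this pair the rule is off by 0.4 kcal/mol, a miss within the 0.5 kcal/mol that covers eight pairs in ten; the ranking that can be given at M06-2X/def2-TZVP, with the bromo member lower, is too close to call at ωB97M-V/def2-TZVP.

How often such an estimate holds was counted on some computed cases of the class; for further cases it may hold less often.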